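`C[C@H:5]1[CH:3]=[C:4](C2CCC2)[CH2:1][S:8]1(=O)=O`

I start with the drawing. A five-membered ring holds one sulfur with two oxygens on it. S8 is bonded to C1 and to C5. C5 carries a methyl group. C3 and C4 share the ring's double bond. C4 carries the group that varies: cyclobutyl in `C[C@H:5]1[CH:3]=[C:4](C2CCC2)[CH2:1][S:8]1(=O)=O`, trifluoromethyl in `C[C@@H:5]1[CH:3]=[C:4](C(F)(F)F)[CH2:1][S:8]1(=O)=O`. C4 is bonded to C1, and C1 is a reacting carbon. The varied group therefore sits next to a carbon that loses its bond to sulfur. Now I write down what must change. C1-S8 breaks. C5-S8 breaks. Sulfur leaves with both oxygens. C3-C4 drops to a single bond. C4-C1 rises to a double bond, and C5-C3 rises to a double bond.

What should the group do? The forecaster reasoned that an electron-releasing group on C4 would send pi electrons into the weakening carbon-sulfur bonds. The forecaster thought that the cyclobutyl group would act as such a donor. It expected the trifluoromethyl group to pull density out of the pi system, and it reasoned that the C3-C4 unit would then assist the cleavage poorly. The forecaster concluded that the cyclobutyl member would have the lower barrier. It expected a real gap between the two members.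

Unless something else is named, an energy here is an electronic energy at ωB97M-V/def2-TZVP on geometries from B3LYP-D3(BJ)/def2-SVP in the gas phase, and a barrier is counted from the reactant at its lowest located minimum. On the direction of the effect, the blind forecast that the cyclobutyl member would have the lower barrier does not hold: the barrier in electronic energy above the reactant at its lowest located minimum at ωB97M-V/def2-TZVP//B3LYP-D3(BJ)/def2-SVP in the gas phase for the cyclobutyl member, 34.5 kcal/mol, is higher than that for the trifluoromethyl member, 33.3 kcal/mol. The blind forecast of 1.5 kcal/mol for the gap by which the cyclobutyl member would lie below the other, both barriers taken in electronic energy above the reactant at its lowest located minimum at ωB97M-V/def2-TZVP//B3LYP-D3(BJ)/def2-SVP in the gas phase, came out 2.7 kcal/mol too large. In the calculation, the barrier in electronic energy above the reactant at its lowest located minimum at ωB97M-V/def2-TZVP//B3LYP-D3(BJ)/def2-SVP in the gas phase of the trifluoromethyl member lies 1.2 kcal/mol below that of the cyclobutyl member.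

Now I look at each transition state, one bond at a time. The bond orders are of Wiberg's kind, in the IAO basis, at B3LYP-D3(BJ)/def2-SVP. The varied group sits beside C1. I take C1-S8 and commit to it as my starting question. The share of its change in bond order that C1-S8 has made at the transition state of the trifluoromethyl member, 51%, is larger than that at the transition state of the cyclobutyl member, 43%. I stay with the cyclobutyl member for a moment and set its two breaking bonds side by side. At the transition state of the cyclobutyl member, C1-S8 is less advanced than C5-S8.

I turn to C5-S8, on the carbon with the methyl group. The two members are about the same in the mean share of their change in bond order that the two breaking bonds have made and the share of its change in bond order that C5-S8 has made, all at the transition state.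

How evenly do the two carbon-sulfur bonds change? The synchronicity at the transition state of the cyclobutyl member, 0.80, is smaller than that at the transition state of the trifluoromethyl member, 0.89. Where does each saddle point sit on the path? The transition state is central in both members.

I take the end of the step now. The ring is gone, and the open chain and sulfur dioxide stand apart. The reaction energy in electronic energy between the separate, relaxed molecules of the two sides at ωB97M-V/def2-TZVP//B3LYP-D3(BJ)/def2-SVP in the gas phase for the cyclobutyl member, 18.8 kcal/mol, is higher than that for the trifluoromethyl member, 16.4 kcal/mol.

One last look at the two barriers. The barrier in electronic energy above the reactant at its lowest located minimum at B3LYP-D3(BJ)/def2-SVP in the gas phase for the cyclobutyl member, 19.7 kcal/mol, and that for the trifluoromethyl member, 20.1 kcal/mol, are about the same.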